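What does "the barrier" of the step `COc1ccc([C@@H:1]2[CH2:7][C:8](C(F)(F)F)=[N:2]2)cc1>>COc1ccc(/[CH:1]=[N:2]/[C:8](C(F)(F)F)=[CH2:7])cc1` mean, and which numbers can stand under that name for one and the same saddle point?

C7-C1 breaks. N2-C1 rises to a double bond, C7-C8 rises to a double bond, and C8-N2 drops to a single bond. The reactant is a four-membered ring, and the product is an open chain. C1 carries the aryl ring with its methoxy group, C8 carries the trifluoromethyl group, and both atoms keep these groups in the product. The step drawn here, read from left to right, is a four-electron ring opening of a 1-azetine.

How high is the saddle point between these two structures? From which starting point is the climb counted? How much does the number depend on the level of theory, and how much on the medium?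

Unless something else is named, an energy here is an electronic energy at ωB97M-V/def2-TZVP on geometries from B3LYP-D3(BJ)/def2-SVP in the gas phase, and a barrier is counted from the reactant at its lowest located minimum. In the calculation, the ring opening faces a 28.6 kcal/mol barrier in electronic energy above the reactant at its lowest located minimum at ωB97M-V/def2-TZVP//B3LYP-D3(BJ)/def2-SVP in the gas phase.

The left side of the drawing holds one molecule, and the count starts from that molecule. The path also has a minimum of its own at its reactant end, and this minimum offers a second starting point. The calculation assigns the same saddle point a 28.5 kcal/mol barrier in electronic energy above the minimum at the reactant end of the path at ωB97M-V/def2-TZVP//B3LYP-D3(BJ)/def2-SVP in the gas phase.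

Now the level of theory. The geometries stay untouched, and the energy alone is worked out anew on them. With the saddle point and the minima on both sides kept as optimised at B3LYP-D3(BJ)/def2-SVP, the barrier in electronic energy above the reactant at its lowest located minimum in the gas phase comes to 24.4 kcal/mol at B3LYP-D3(BJ)/def2-SVP, 24.6 kcal/mol at B3LYP/6-31G(d), 27.6 kcal/mol at M06-2X/def2-TZVP, 26.4 kcal/mol at PBE0-D3(BJ)/def2-TZVP and 28.6 kcal/mol at ωB97M-V/def2-TZVP.

Three of these levels can be set, one at a time, against the level of the geometries. In the first comparison, set against B3LYP-D3(BJ)/def2-SVP, B3LYP/6-31G(d)//B3LYP-D3(BJ)/def2-SVP moves the barrier, counted from the reactant at its lowest located minimum, by 0.2 kcal/mol, which counts as about the same, both in electronic energy in the gas phase. In the second, set against B3LYP-D3(BJ)/def2-SVP, M06-2X/def2-TZVP//B3LYP-D3(BJ)/def2-SVP raises the barrier, counted from the reactant at its lowest located minimum, by 3.2 kcal/mol, both in electronic energy in the gas phase. In the third, set against B3LYP-D3(BJ)/def2-SVP, PBE0-D3(BJ)/def2-TZVP//B3LYP-D3(BJ)/def2-SVP raises the barrier, counted from the reactant at its lowest located minimum, by 2.0 kcal/mol, both in electronic energy in the gas phase.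

The medium comes last, with two solvents, each treated by two continuum models. For the first solvent, going from the gas phase to a conductor-like polarizable continuum model of acetonitrile at B3LYP-D3(BJ)/def2-SVP, in electronic energy, moves the barrier, counted from the reactant at its lowest located minimum, by 0.1 kcal/mol, which counts as about the same. With its second model, going from the gas phase to the SMD (solvation model based on density) continuum model of acetonitrile at B3LYP-D3(BJ)/def2-SVP, in electronic energy, moves the barrier, counted from the reactant at its lowest located minimum, by 0.7 kcal/mol, which counts as about the same. For the other solvent, going from the gas phase to a conductor-like polarizable continuum model of toluene at B3LYP-D3(BJ)/def2-SVP, in electronic energy, moves the barrier, counted from the reactant at its lowest located minimum, by 0.1 kcal/mol, which counts as about the same. With the second model of that solvent, going from the gas phase to the SMD (solvation model based on density) continuum model of toluene at B3LYP-D3(BJ)/def2-SVP, in electronic energy, moves the barrier, counted from the reactant at its lowest located minimum, by 0.5 kcal/mol, which counts as about the same.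

Where does the step lead? The path carries a reaction energy in electronic energy between the minima at the two ends of the path at B3LYP-D3(BJ)/def2-SVP in the gas phase that comes to -15.9 kcal/mol. The ring opening carries a reaction energy in electronic energy between the minima at the two ends of the path at ωB97M-V/def2-TZVP//B3LYP-D3(BJ)/def2-SVP in the gas phase that comes to -9.9 kcal/mol.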